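How high is the barrier of this step, and which number should I call the barrier?

Start with the drawing: `[CH2:5]=[N+:9]=[N-:3].c1ccc(C[C:2]#[CH:8])nc1>>c1ccc(C[C:2]2=[CH:8][N:3]=[N:9][CH2:5]2)nc1`. C2 is the inner carbon of the triple bond and carries a methylene group joined to the pyridine ring. C8 is the terminal alkyne carbon and carries a hydrogen. C5 is the methylene end of the diazo group, N9 its central nitrogen and N3 its terminal nitrogen. Two bonds form, C5-C2 and N3-C8, and the product is a ring of five atoms. The triple bond C2-C8 drops to a double bond, and C5-N9 drops to a single bond.

The step drawn here, read from left to right, is a 1,3-dipolar cycloaddition of a diazo compound to an alkyne.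

The forecaster reasoned that a nucleophilic dipole would prefer an electron-poor partner. From the structures one would expect the saturated carbon beside the triple bond to give the alkyne no electronic help. The barrier should then stand above that of an activated alkyne. The forecaster reasoned that turning a triple bond and a dipole into two new bonds would release energy. It expected an alkyne to release more than an alkene, since the product would keep a carbon-carbon double bond.

For what comes now, unless the sentence names something else, read every energy as electronic energy at ωB97M-V/def2-TZVP on geometries from B3LYP-D3(BJ)/def2-SVP in the gas phase and every barrier as measured from the separated molecules. The calculation places the saddle point at a 17.7 kcal/mol barrier above the separated molecules, in electronic energy at ωB97M-V/def2-TZVP//B3LYP-D3(BJ)/def2-SVP in the gas phase. On that height, the blind forecast of 20.0 kcal/mol for the barrier in electronic energy above the separated molecules at ωB97M-V/def2-TZVP//B3LYP-D3(BJ)/def2-SVP in the gas phase came out 2.3 kcal/mol too high.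

Now the kinds of energy. With zero-point energy the climb comes out as a 19.4 kcal/mol barrier above the separated molecules, in electronic energy with zero-point energy at ωB97M-V/def2-TZVP//B3LYP-D3(BJ)/def2-SVP in the gas phase. The enthalpy of activation is the heat content of the saddle point minus that of the starting molecules, with zero-point and thermal energy included. Enthalpy comes next, with an 18.6 kcal/mol barrier above the separated molecules, in enthalpy at ωB97M-V/def2-TZVP//B3LYP-D3(BJ)/def2-SVP in the gas phase. Free energy brings a 30.7 kcal/mol barrier above the separated molecules, in free energy (harmonic, 1 atm) at ωB97M-V/def2-TZVP//B3LYP-D3(BJ)/def2-SVP in the gas phase. The treatment of low modes brings a 31.3 kcal/mol barrier above the separated molecules, in free energy (low modes after Grimme, 1 atm) at ωB97M-V/def2-TZVP//B3LYP-D3(BJ)/def2-SVP in the gas phase. The standard state comes next, with a 28.8 kcal/mol barrier above the separated molecules, in free energy (harmonic, 1 M) at ωB97M-V/def2-TZVP//B3LYP-D3(BJ)/def2-SVP in the gas phase. With both of these choices made, the saddle point stands at a 29.4 kcal/mol barrier above the separated molecules, in free energy (low modes after Grimme, 1 M) at ωB97M-V/def2-TZVP//B3LYP-D3(BJ)/def2-SVP in the gas phase.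

The other starting point is the complex of the two partners, the minimum at the reactant end of the path. From there the calculation finds a 20.6 kcal/mol barrier above the complex of the two partners, in electronic energy at ωB97M-V/def2-TZVP//B3LYP-D3(BJ)/def2-SVP in the gas phase. In free energy the same saddle point stands at a 22.7 kcal/mol barrier above the complex of the two partners, in free energy (low modes after Grimme, 1 M) at ωB97M-V/def2-TZVP//B3LYP-D3(BJ)/def2-SVP in the gas phase.

How far apart do the two zeros lie? Counted from the complex of the two partners the barrier in electronic energy at B3LYP-D3(BJ)/def2-SVP in the gas phase is 5.6 kcal/mol higher than counted from the separated molecules. The depth of the complex is no sharp number here: in a double-zeta basis close partners borrow each other's basis functions, and that lowers both the complex and the transition state by a few kcal/mol against the separated molecules.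

Now to where the step leads, the ring `C1=C(Cc2ccccn2)CN=N1`. The path ends with a -53.7 kcal/mol reaction energy between the minima at the two ends of the path, in electronic energy at ωB97M-V/def2-TZVP//B3LYP-D3(BJ)/def2-SVP in the gas phase. A second level gives a -49.8 kcal/mol reaction energy between the minima at the two ends of the path, in electronic energy at B3LYP-D3(BJ)/def2-SVP in the gas phase. The full reaction has a -56.6 kcal/mol reaction energy between the separate, relaxed molecules of the two sides, in electronic energy at ωB97M-V/def2-TZVP//B3LYP-D3(BJ)/def2-SVP in the gas phase. For the reaction energy, the blind forecast of -48.0 kcal/mol for the reaction energy in electronic energy between the separate, relaxed molecules of the two sides at ωB97M-V/def2-TZVP//B3LYP-D3(BJ)/def2-SVP in the gas phase came out 8.6 kcal/mol too high.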